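`CC[C:5]#[N+:4][O-:8].CO/[CH:9]=[CH:3]/C=O`

An ethyl group sits on C5 of the nitrile oxide `CC[C:5]#[N+:4][O-:8]`, and the alkene `CO/[CH:9]=[CH:3]/C=O` carries a methoxy group on C9 and a formyl group on C3; the product as drawn is `CC[C:5]1=[N:4][O:8][C@H:9](OC)[C@H:3]1C=O`. The step drawn here, read from left to right, is a 1,3-dipolar cycloaddition of a nitrile oxide to an alkene. In the nitrile oxide, a triple bond joins C5 to N4 and a single bond joins N4 to O8, with a formal positive charge on N4 and a formal negative charge on O8. In the alkene, C3 and C9 share a double bond, drawn with the methoxy and formyl groups on opposite sides of it. Two bonds form: C5-C3 joins the carbon bearing the ethyl group to the carbon bearing the formyl group, and O8-C9 joins the oxygen of the nitrile oxide to the carbon bearing the methoxy group. C5-N4 drops to a double bond, and C3-C9 drops to a single bond. The product carries no formal charge and contains a ring of five atoms. In it, C9 and C3 each bear one hydrogen and are drawn as stereocentres. As its zero a barrier has the separated molecules; every barrier here is an electronic energy at B3LYP-D3(BJ)/def2-SVP; no structure was relaxed in a solvent model: each such model acts on the gas-phase geometries as they are. The barrier of this step is 6.2 kcal/mol in the gas phase, 10.0 kcal/mol in a conductor-like polarizable continuum model of acetonitrile, a shift of +3.8 kcal/mol with the change of medium. With 1,540 steps of this class counted, this change of medium moves the barrier by +1.6 kcal/mol in the median; +0.8 kcal/mol to +3.0 kcal/mol covers eight of ten steps; this step belongs to those counted and lies above that span. With a further step of the class in view, the barrier in the gas phase plus 1.6 kcal/mol serves as the estimate of the one in the conductor-like model of acetonitrile, in most cases within 1.4 kcal/mol, the farthest that the span runs from its median; the margin takes up the spread of the shift: how near a continuum model comes to a real solvent is another matter; the margin of this class is larger than half of its median shift (1.4 kcal/mol against 1.6 kcal/mol): in eight of ten counted steps the barrier shifts the same way, by +0.8 kcal/mol at one end and +3.0 kcal/mol at the other. On the present step 6.2 kcal/mol plus 1.6 kcal/mol comes out at 7.8 kcal/mol; computed in the conductor-like model of acetonitrile, the barrier is 10.0 kcal/mol; the gap, 2.2 kcal/mol, lies outside the margin; without the 1.6 kcal/mol of the rule the gap is 3.8 kcal/mol.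

How often such an estimate holds was counted on some computed cases of the class; for further cases it may hold less often.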